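`N#CC[N:4]=[N+:8]=[N-:7].CN(C)C(=O)[CH:9]=[C:1](C)C`

The bonds of this step change in a ring of five reacting atoms at the saddle point, N4, N8, N7, C1 and C9, and the reaction as drawn is `N#CC[N:4]=[N+:8]=[N-:7].CN(C)C(=O)[CH:9]=[C:1](C)C>>CN(C)C(=O)[C@H:9]1[N:4](CC#N)[N:8]=[N:7][C:1]1(C)C`. As drawn, from left to right, this step is a 1,3-dipolar cycloaddition of an azide to an alkene.

The structures show what has to happen. The azide chain runs N4, N8, N7: N4 bears the cyanomethyl group, N8 carries the formal positive charge and the terminal N7 the formal negative charge. In the alkene, C9 bears one hydrogen and the dimethylamide group, while C1 bears two methyl groups. Two new bonds are drawn: N4-C9 forms at one end of the azide chain and N7-C1 forms at the other. C9-C1 drops to a single bond, and N4-N8 drops to a single bond.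

The saddle point and the minima on both sides were optimised at B3LYP-D3(BJ)/def2-SVP in the gas phase, and every other level is a single point on those geometries. The saddle point is s-cis: the non-reacting carbonyl group on C9 has its oxygen on the same side of its bond to C9 as the double bond C9-C1. How high is the barrier at the level of the geometry? What do the single points give on the same structures, and how large is each shift against that level?

Here the level is B3LYP-D3(BJ)/def2-SVP in the gas phase, energies are told in electronic energy and a barrier is measured from the separated molecules, save where something else is named. For the saddle point and the separated molecules, the calculation finds an 8.5 kcal/mol barrier at B3LYP-D3(BJ)/def2-SVP in the gas phase, in electronic energy, above the separated molecules. The first single point yields a 20.0 kcal/mol barrier at B3LYP/def2-SVP//B3LYP-D3(BJ)/def2-SVP in the gas phase, in electronic energy, above the separated molecules. The second single point returns a 12.1 kcal/mol barrier at M06-2X/6-31G(d)//B3LYP-D3(BJ)/def2-SVP in the gas phase, in electronic energy, above the separated molecules.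

Now the reaction energies. The level of the geometry gives a -31.4 kcal/mol reaction energy at B3LYP-D3(BJ)/def2-SVP in the gas phase, in electronic energy, between the separate, relaxed molecules of the two sides. The first single point comes to a -21.2 kcal/mol reaction energy at B3LYP/def2-SVP//B3LYP-D3(BJ)/def2-SVP in the gas phase, in electronic energy, between the separate, relaxed molecules of the two sides. The second single point comes to a -38.2 kcal/mol reaction energy at M06-2X/6-31G(d)//B3LYP-D3(BJ)/def2-SVP in the gas phase, in electronic energy, between the separate, relaxed molecules of the two sides.

Last come the shifts in the barrier against the level of the geometry, in the same order of levels. The dispersion term stands at the head of that order: at B3LYP-D3(BJ)/def2-SVP, in electronic energy, the D3(BJ) dispersion term lowers the barrier, counted from the separated molecules, by 11.5 kcal/mol. The second single point is next: in electronic energy in the gas phase, the change from B3LYP-D3(BJ)/def2-SVP to M06-2X/6-31G(d)//B3LYP-D3(BJ)/def2-SVP raises the barrier, counted from the separated molecules, by 3.6 kcal/mol.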